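The bonds that have to break in `COc1cccc(-[c:8]2[n:9][n:7](C)[c:3](=O)[o:1]2)c1>>COc1cccc([C:8]#[N+:9][N-:7]C)c1.O=[C:3]=[O:1]` are C8-O1 and N7-C3, and no bond has to be made between atoms that stand apart on the left. The step drawn here, read from left to right, is a loss of carbon dioxide from a 1,3,4-oxadiazol-2(3H)-one to a nitrile imine.

The reactant is a five-membered ring, and going round it the atoms run O1, C8, N9, N7, C3 and back to O1. One ring atom is an oxygen, two are nitrogens and two are carbons. C8 lies between O1 and N9 and carries a benzene ring, which has a methoxy group meta to the point of attachment. That benzene ring and its methoxy group stand on both sides of the arrow as they are, and none of their bonds is on the list of changes. N7 lies between N9 and C3 and carries a methyl group. C3 lies between N7 and O1 and carries a carbonyl oxygen outside the ring, so C3 is bonded to two oxygens and one nitrogen.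

Cutting C8-O1 and N7-C3 lifts C3 out of the ring with both of its oxygens. That fragment leaves as carbon dioxide, and C3-O1 rises to a double bond, so that C3 now bears two double bonds to oxygen. What remains is an open chain of C8, N9 and N7. C8 now bears the benzene ring and a triple bond to N9, N9 bears a formal positive charge, and N7 bears a formal negative charge and the methyl group.

Both barriers are electronic energies in the gas phase, counted from the reactant at its lowest located minimum, on geometries from B3LYP-D3(BJ)/def2-SVP. This step's barrier is 53.5 kcal/mol at B3LYP-D3(BJ)/def2-SVP and 50.7 kcal/mol at B3LYP-D3(BJ)/def2-TZVP: it moves by -2.8 kcal/mol. For that change the class's median is -2.7 kcal/mol over 82 steps computed alike; eight of ten lie between -3.3 kcal/mol and -2.5 kcal/mol; this step lies inside that span. In eight of ten or more of these steps the class's median, added to the barrier at B3LYP-D3(BJ)/def2-SVP, gave the barrier at B3LYP-D3(BJ)/def2-TZVP to within 0.6 kcal/mol: on a next step of the class computed alike allow for that much. For this step the sum is 50.8 kcal/mol and the barrier at B3LYP-D3(BJ)/def2-TZVP 50.7 kcal/mol: 0.1 kcal/mol apart, within the allowance; without the median added the miss is 2.8 kcal/mol; this step is one of the 82 steps counted. B3LYP-D3(BJ)/def2-TZVP puts this step's barrier too low: on the same geometries ωB97M-V/def2-TZVP gives 59.6 kcal/mol.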